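Follow this reaction along its path from the structures, and state where the transition state lies and how high the barrier is.

At the reactant end of the path stands the open chain `C/[N:6]=[CH:7]/[N-:5][N+:8]#[C:9]c1ccccc1F`. Reading along it, a methyl group sits on N6, N6 is double-bonded to C7, C7 carries one hydrogen and is joined to N5, N5 bears a formal negative charge and is joined to N8, N8 bears a formal positive charge and is triple-bonded to C9, and C9 carries an ortho-fluorophenyl group. The two ends of this chain are N6 and C9. The other side of the reaction is `C[n:6]1[cH:7][n:5][n:8][c:9]1-c1ccccc1F`. This product holds a five-membered ring, and its drawing has no formal charges. Counting round the ring from N6, the atoms are N6, C7, N5, N8 and C9, and then N6 again. The methyl group remains on N6 and the fluorophenyl group on C9. C9-N6 forms and closes the ring. Of its two atoms, C9 is the carbon triple-bonded to N8 in the chain, and N6 is the nitrogen double-bonded to C7. No bond breaks in the drawing. Written with localised bonds, the ring shows further changes: C7-N6 drops to a single bond, N5-C7 rises to a double bond, and C9-N8 drops to a double bond.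

As drawn, from left to right, this step is a ring closure of an N-imidoyl nitrile imine to a 4H-1,2,4-triazole.

Unless the sentence names something else, read every energy as electronic energy at B3LYP-D3(BJ)/def2-SVP in the gas phase and every barrier as measured from the minimum at the reactant end of the path. Bond orders are Wiberg bond orders in the IAO basis. The path runs in one stage.

Where does the transition state lie? The transition state is reached at 20% of the stretch of the path in which the bonds change. The bond to look at there is C9-N6, the link that closes the ring. Once 20% of the stretch of the path in which the bonds change lies behind, the electronic energy at B3LYP-D3(BJ)/def2-SVP in the gas phase has come to 6.4 kcal/mol above the minimum at the reactant end of the path; C9-N6 measures 2.43 Å (bond order 0.20).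

How high is that barrier? The calculation gives a 6.4 kcal/mol barrier at B3LYP-D3(BJ)/def2-SVP in the gas phase, in electronic energy, above the minimum at the reactant end of the path; beside it stands a 5.1 kcal/mol barrier at ωB97M-V/def2-TZVP//B3LYP-D3(BJ)/def2-SVP in the gas phase, in electronic energy, above the minimum at the reactant end of the path.

How far has the forming bond come at the transition state? Early or late is judged here by the bond order: the forming bond has come 13% of its way at the transition state (early under 40%, late over 60%), which makes it early; the place on the way, in per cent of the stretch, is a second measure.

Where along the stretch is C9-N6 half changed? C9-N6 is half changed at 56% of the stretch of the path in which the bonds change. The atoms to look at next are again C9 and N6. Once 75% of the stretch of the path in which the bonds change lies behind, the electronic energy at B3LYP-D3(BJ)/def2-SVP in the gas phase has come to 15.0 kcal/mol below the minimum at the reactant end of the path; C9-N6 measures 1.72 Å (bond order 0.90).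

The path goes on beyond the point at 75% of that stretch: the energy there is still 34.8 kcal/mol above the minimum at the product end of the path. The step as a whole has a reaction energy of -49.8 kcal/mol at B3LYP-D3(BJ)/def2-SVP in the gas phase, in electronic energy, between the minima at the two ends of the path. On the same geometries the more reliable ωB97M-V/def2-TZVP gives this step a reaction energy of -59.3 kcal/mol.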